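`C[Si:5](C)(C)[N:7](c1ccc(C#N)cc1)[CH:6]=[O:2]>>C[Si:5](C)(C)[O:2]/[CH:6]=[N:7]/c1ccc(C#N)cc1`

`COC[N:7]([CH:6]=[O:2])[Si:5](C)(C)C>>COC/[N:7]=[CH:6]/[O:2][Si:5](C)(C)C`

As drawn, from left to right, either reaction is a 1,3-shift of a silyl group from nitrogen to oxygen.

What stays the same in the 4-cyanophenyl member and the methoxymethyl member is the reacting core. Each reactant is a formamide: nitrogen N7 is bonded to the formyl carbon C6, which carries one hydrogen and the carbonyl oxygen O2, and N7 also bears a trimethylsilyl group through silicon Si5. In both reactions the bond Si5-O2 forms and the bond Si5-N7 breaks. In the same step, C6-O2 drops to a single bond and N7-C6 rises to a double bond. The hydrogen on C6 stays in place.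

The third substituent on N7 is the one group that differs between the two members, and it sits directly on a reacting atom. In the 4-cyanophenyl member, this group is a benzene ring attached to N7 through one ring carbon, with a cyano group on the ring carbon opposite that point of attachment. In the methoxymethyl member, it is a methylene carbon attached to N7, and that carbon carries a methoxy group. No bond within either group forms or breaks. Each product is a silyl formimidate, with the trimethylsilyl group on O2 and the varied group still on N7.

Every barrier below is an electronic energy in the gas phase; both members' barriers are counted from the reactant at its lowest located minimum; which barrier is the lower is said only for gaps over 1.0 kcal/mol; both levels use one set of geometries, optimised at B3LYP-D3(BJ)/def2-SVP.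

At M06-2X/def2-TZVP one finds a barrier of 19.4 kcal/mol for the 4-cyanophenyl member and of 22.7 kcal/mol for the methoxymethyl member: the two lie 3.3 kcal/mol apart, and the 4-cyanophenyl member has the lower barrier.

At ωB97M-V/def2-TZVP the calculation gives 18.2 kcal/mol for the 4-cyanophenyl member and 21.1 kcal/mol for the methoxymethyl member: the 4-cyanophenyl member has the lower barrier, by 2.9 kcal/mol.

Between M06-2X/def2-TZVP and ωB97M-V/def2-TZVP the two barriers move by -1.2 kcal/mol (the 4-cyanophenyl member) and -1.6 kcal/mol (the methoxymethyl member); the gap, the methoxymethyl member's barrier less the 4-cyanophenyl member's, goes from +3.3 kcal/mol to +2.9 kcal/mol: a move of 0.4 kcal/mol.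

Across 244 counted pairs of 171 reactions in this class, 1.3 kcal/mol is the median size of a barrier's move and 0.3 kcal/mol that of a gap's; eight of ten gaps move by 0.7 kcal/mol or less; where the gap is called at M06-2X/def2-TZVP, in 154 pairs, the order holds at ωB97M-V/def2-TZVP in 135, turns in none and is too close to call in 19; this pair is among those counted.

With a further pair of the class in view, the estimate of the gap at ωB97M-V/def2-TZVP is the gap at M06-2X/def2-TZVP, to within 0.7 kcal/mol in eight cases of ten; a barrier by itself moves by 1.3 kcal/mol in the median, at least twice as far as a gap (0.3 kcal/mol); how true either level is lies outside these numbers.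

The gap of this pair moves by 0.4 kcal/mol, which lies within the 0.7 kcal/mol that covers eight cases of ten; the pair's order holds: the 4-cyanophenyl member has the lower barrier at M06-2X/def2-TZVP and at ωB97M-V/def2-TZVP.

How often such an estimate holds was counted on some computed cases of the class; for further cases it may hold less often.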